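A: `[Pd+:6](<-[OH:4][B-:5](O)(O)[c:3]1cccs1)([c:1]1cc(on1)-c1csc(NC(=O)C(=O)OCCOC)n1)<-[P:2](c1ccccc1)(C)C>>[Pd:6](<-[OH:4][B:5](O)O)([c:1]1cc(-c2csc(n2)NC(C(OCCOC)=O)=O)on1)([c:3]1sccc1)<-[P:2](C)(C)c1ccccc1`. Take the far end of the chain: a methoxy group, then a pair of methylene carbons leading to an ester oxygen. The ester carbonyl sits directly on an amide carbonyl, and the amide nitrogen carries a thiazole. That thiazole holds an isoxazole on its carbon beside ring nitrogen, and the isoxazole reaches the metal through C1, its carbon beside ring nitrogen as well. C1 sits directly on Pd6.

B: OrbMol v2, a neural network potential, gave the structures and energies. Now list the other partners on Pd6.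

A: Phosphorus comes next. P2 belongs to dimethylphenylphosphine. Then O4, a hydroxyl oxygen, gives its electrons to the metal while it stays on B5. Besides O4, B5 holds a pair of hydroxyl groups and a thienyl ring, attached through C3, the ring carbon beside sulfur. The drawing puts a plus charge on Pd6 and a minus charge on B5.

B: What becomes of that thienyl ring?

A: What happens here is a transmetalation from boron to palladium. One bond is made, Pd6-C3, and one is lost, C3-B5. At the end of the drawing, Pd6 holds the isoxazole and the thienyl ring, both charges are gone, and O4 links the metal to a neutral boric acid.

B: The drawing leaves the path open. How far does C3 travel toward Pd6, and how far has it left B5 at the top?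

A: Pd6-C3 moves from 2.36 Å through 2.12 Å at the transition state to 2.03 Å. C3-B5 goes from 1.66 Å in the first minimum to 2.05 Å at the transition state. The angle Pd6-C3-B5 is 84° in the first minimum and 80° at the transition state.

B: How do the atoms around Pd6 arrange themselves?

A: At the transition state the four atoms on Pd6 pair off, C3 across from P2 and O4 across from C1. In the first minimum Pd6-P2 is 2.23 Å, at the transition state 2.29 Å, in the second minimum 2.34 Å.

B: And what does boron do as the ring departs?

A: In the first minimum B5-O4 is 1.55 Å, at the transition state 1.48 Å, in the second minimum 1.40 Å. The total of the angles between the oxygens at B5 reads 345° at the transition state, against 330° in the first minimum and 360° in the second minimum.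

B: What does the climb cost?

A: Barriers start at the first minimum and are given as gas-phase electronic energy. The path carries a barrier of 10.9 kcal/mol. Only one starting conformer was followed.

B: And the far side of the path?

A: The step ends 7.5 kcal/mol below its start, leaving a barrier of 18.4 kcal/mol for the way back.

B: How much of the catalytic story does this cover?

A: This is one step of the cycle, from a complex taken as formed.

B: Which level of theory stands behind these figures?

A: The potential mimics ωB97M-V/def2-TZVPD.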